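Draw the two molecules and look at what sits on the reacting atoms. The nitrone `CC/[CH:2]=[N+:3](/C)[O-:7]` has an ethyl group and a hydrogen on C2, a methyl group on N3, and the negatively charged O7 on N3. The alkene `CC/[CH:8]=[CH:5]/C` has its double bond between C5 and C8, with a methyl group on C5 and an ethyl group on C8. Each alkene carbon also holds one hydrogen. Both molecules carry alkyl groups and nothing else. The two ends of the nitrone, C2 and O7, have to meet the two ends of the alkene, and there are two ways to pair them.

One pairing joins C2 to C5 and O7 to C8, as in the exo path `CC/[CH:2]=[N+:3](/C)[O-:7].CC/[CH:8]=[CH:5]/C>>CC[C@@H:2]1[N:3](C)[O:7][C@@H:8](CC)[C@@H:5]1C`. The other joins C2 to C8 and O7 to C5, as in the endo path `CC/[CH:2]=[N+:3](/C)[O-:7].CC/[CH:8]=[CH:5]/C>>CC[C@@H:2]1[N:3](C)[O:7][C@@H:5](C)[C@@H:8]1CC`. Either way two bonds form in the same step, while C2-N3 and the alkene bond each drop to a single bond. Each pairing comes in two forms, exo and endo, named after the methyl group on the alkene. That gives four paths: the exo and endo methyl-bearing carbon at carbon paths, and the exo and endo methyl-bearing carbon at oxygen paths. The endo path of the first pairing leads to `CC[C@H]1ON(C)[C@@H](CC)[C@@H]1C`, and the exo path of the second leads to `CC[C@@H]1[C@@H](C)ON(C)[C@H]1CC`. At the transition state of every path the reacting atoms form a ring of five atoms.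

From the structures one would expect alkyl groups alone to give little electronic bias between the two pairings. The forecaster reasoned that the size of the groups should decide. It reasoned that C2 with its ethyl group would seek the methyl-bearing C5, and that the ethyl-bearing C8 would go to the small oxygen O7. The forecaster expected that the methyl-bearing carbon at oxygen pairing would lie above the other one, since it would force the two ethyl groups toward each other. The forecaster thought that the endo approach would bring a group of the alkene close to the nitrogen methyl group, and that this contact would be purely repulsive. It expected that exo should lie below endo in each pair, by a margin smaller than the split between the pairings.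

For the barriers that come next, energies are given in electronic energy at ωB97M-V/def2-TZVP//B3LYP-D3(BJ)/def2-SVP in the gas phase and a barrier is counted from the separated molecules, unless something else is named. The blind forecast that the barriers would rise in the order the exo methyl-bearing carbon at carbon path, the endo methyl-bearing carbon at carbon path, the exo methyl-bearing carbon at oxygen path and the endo methyl-bearing carbon at oxygen path does not hold: in rising order of the barrier in electronic energy above the separated molecules at ωB97M-V/def2-TZVP//B3LYP-D3(BJ)/def2-SVP in the gas phase: the exo methyl-bearing carbon at oxygen path, 15.9 kcal/mol, and the endo methyl-bearing carbon at carbon path, 16.3 kcal/mol, about the same; the endo methyl-bearing carbon at oxygen path, 19.0 kcal/mol, and the exo methyl-bearing carbon at carbon path, 19.2 kcal/mol, about the same.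

What do the four transition states look like? Bond orders are Wiberg bond orders in the IAO basis, at B3LYP-D3(BJ)/def2-SVP. Begin with the pairing that joins C2 to C5. Its exo path has lengths of 2.21 Å for C2-C5 and 2.14 Å for O7-C8 at the transition state of the exo methyl-bearing carbon at carbon path. At the transition state of the exo methyl-bearing carbon at carbon path, C2-C5 and O7-C8 are about equally far along. On average the two forming bonds stand at 38% of their change in bond order at the transition state of the exo methyl-bearing carbon at carbon path, and the structure comes with a synchronicity of 0.95 at the transition state of the exo methyl-bearing carbon at carbon path. The endo path of this pairing has lengths of 2.16 Å for C2-C5 and 2.15 Å for O7-C8 at the transition state of the endo methyl-bearing carbon at carbon path. On average the two forming bonds stand at 38% of their change in bond order, and the structure comes with a synchronicity of 0.92 at the transition state of the endo methyl-bearing carbon at carbon path.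

Now the pairing that joins C2 to C8. Its endo path has lengths of 2.21 Å for C2-C8 and 2.14 Å for O7-C5 at the transition state of the endo methyl-bearing carbon at oxygen path. C2-C8 and O7-C5 are about equally far along at the transition state of the endo methyl-bearing carbon at oxygen path. On average the two forming bonds stand at 38% of their change in bond order at the transition state of the endo methyl-bearing carbon at oxygen path, alongside a synchronicity of 0.95 at the transition state of the endo methyl-bearing carbon at oxygen path. Its exo path has lengths of 2.16 Å for C2-C8 and 2.15 Å for O7-C5 at the transition state of the exo methyl-bearing carbon at oxygen path. On average the two forming bonds stand at 38% of their change in bond order, alongside a synchronicity of 0.92 at the transition state of the exo methyl-bearing carbon at oxygen path. Where does this put the transition states on the way from reactants to products? The transition state is early in all four paths.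

Next, set the paths against one another, with the exo methyl-bearing carbon at oxygen path as the yardstick. Across the two pairings, the barrier in electronic energy above the separated molecules at ωB97M-V/def2-TZVP//B3LYP-D3(BJ)/def2-SVP in the gas phase of the endo methyl-bearing carbon at carbon path and that of the exo methyl-bearing carbon at oxygen path lie 0.4 kcal/mol apart, which counts as about the same. The exo methyl-bearing carbon at oxygen path and the endo methyl-bearing carbon at carbon path lie too close to name a winner. Inside the oxygen pairing, the barrier in electronic energy above the separated molecules at ωB97M-V/def2-TZVP//B3LYP-D3(BJ)/def2-SVP in the gas phase of the endo methyl-bearing carbon at oxygen path lies 3.1 kcal/mol above that of the exo methyl-bearing carbon at oxygen path. Between the two exo paths, the barrier in electronic energy above the separated molecules at ωB97M-V/def2-TZVP//B3LYP-D3(BJ)/def2-SVP in the gas phase of the exo methyl-bearing carbon at carbon path lies 3.3 kcal/mol above that of the exo methyl-bearing carbon at oxygen path. Over the series the calculation finds a range of 3.3 kcal/mol between the lowest and the highest value of the barrier in electronic energy above the separated molecules at ωB97M-V/def2-TZVP//B3LYP-D3(BJ)/def2-SVP in the gas phase in the series.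

A second set of barriers goes with the same four transition states. It begins with a barrier of 10.5 kcal/mol in electronic energy above the separated molecules at B3LYP-D3(BJ)/def2-SVP in the gas phase on the exo methyl-bearing carbon at oxygen path. Beside that stands a barrier of 10.8 kcal/mol in electronic energy above the separated molecules at B3LYP-D3(BJ)/def2-SVP in the gas phase on the endo methyl-bearing carbon at carbon path. Then comes a barrier of 13.2 kcal/mol in electronic energy above the separated molecules at B3LYP-D3(BJ)/def2-SVP in the gas phase on the endo methyl-bearing carbon at oxygen path. The fourth figure is a barrier of 13.4 kcal/mol in electronic energy above the separated molecules at B3LYP-D3(BJ)/def2-SVP in the gas phase on the exo methyl-bearing carbon at carbon path.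

The finished rings come next. In the calculation, in rising order of the reaction energy in electronic energy between the separate, relaxed molecules of the two sides at ωB97M-V/def2-TZVP//B3LYP-D3(BJ)/def2-SVP in the gas phase: the exo methyl-bearing carbon at oxygen path, -33.7 kcal/mol, and the endo methyl-bearing carbon at carbon path, -33.5 kcal/mol, about the same; the exo methyl-bearing carbon at carbon path, -32.2 kcal/mol, and the endo methyl-bearing carbon at oxygen path, -32.1 kcal/mol, about the same. Does the reaction energy go along with the barrier here? Among the four paths, in every pair that differs in both, the lower barrier in electronic energy above the separated molecules at ωB97M-V/def2-TZVP//B3LYP-D3(BJ)/def2-SVP in the gas phase goes with the lower reaction energy between the separate, relaxed molecules of the two sides.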